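Start with the groups, as drawn in `CC(C)(C)[C@@H:9]1[CH:1]=[C:3](C)[O:2]1>>CC(C)(C)/[CH:9]=[CH:1]/[C:3](C)=[O:2]`. You are looking at a four-membered ring of three carbons and one oxygen. C9 carries a tert-butyl group and one hydrogen, and it is the one stereocentre of the reactant. C1, next to it, carries a single hydrogen. C3 carries a methyl group and is joined to C1 by the ring's double bond. O2 links C3 to C9.

What is different on the right-hand side? Look for the link that is gone: O2 has no bond to C9 in the product, so the ring is open. O2-C9 breaks, and it is the one bond that breaks; no new pair of atoms is joined anywhere.

Now walk along the remaining links. What happens to O2-C3? It rises to a double bond, and O2 ends as a carbonyl oxygen with both of its bonds going to C3. And C3-C1? It drops to a single bond, so C3 keeps four bonds and its methyl group, with O2 as its new double-bond partner. What about C1-C9? It rises to a double bond, and C9 replaces the lost oxygen with a second bond to C1.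

Where does that leave the stereocentre? The product has none: C9 is now an alkene carbon, and the new double bond is drawn trans, with the tert-butyl group and the carbonyl carbon C3 on opposite sides. Does any hydrogen move? None does. The methyl group, the tert-butyl group and the hydrogens on C1 and C9 stay on the atoms that carried them, so the two structures are isomers. You end with an open chain running C9, C1, C3, O2, in the sequence double bond, single bond, double bond.

No structure was relaxed in a solvent: each number there rests on single points at the gas-phase geometries and is set against the gas phase; energies are electronic, at B3LYP-D3(BJ)/def2-SVP, the barrier counted from the minimum at the reactant end of the path; 0.5 kcal/mol or less counts as about the same. The path from the ring to the open chain crosses a barrier of 24.3 kcal/mol in the gas phase. For acetonitrile, the conductor-like model lowers the barrier by 1.9 kcal/mol; SMD lowers it by 1.6 kcal/mol. For toluene, the conductor-like model lowers the barrier by 1.0 kcal/mol; SMD lowers it by 0.8 kcal/mol. In the conductor-like model the barrier comes out 0.9 kcal/mol lower in acetonitrile than in toluene. By charge is meant the IAO charge. The labelled atoms are C9, C1, C3 and O2, the ring atoms of the reactant as drawn: O2-C9 breaks, O2-C3 rises to a double bond, C1-C9 rises to a double bond, and C3-C1 drops to a single bond. At the transition state the labelled atoms bear 0.17 e more charge, signs aside, than at the reactant end of the path. Take 100 steps computed alike whose labelled atoms bear over 0.10 e more charge, signs aside, at the transition state: acetonitrile in the conductor-like model lowers the barrier in 64 of them, leaves it about the same in 20 and raises it in 16; this step is among the 64 with the lower barrier; in SMD acetonitrile lowers this step's barrier.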